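A: Start from `CS[c:1]1ccc[c:8]([O:10][CH2:2][CH:5]=[CH2:9])[cH:7]1`. One new bond, C7-C9, forms between the ring carbon next to the ether carbon and the terminal carbon of the allyl group. One bond, O10-C2, breaks. Around them the drawn bonds shift: C8-O10 rises to a double bond, C2-C5 rises to a double bond, and C5-C9 drops to a single bond.

B: And the product?

A: It is `CS[C:1]1=CC=C[C:8](=[O:10])[C@H:7]1[CH2:9][CH:5]=[CH2:2]`, a ketone with the allyl group on C7, attached through the opposite end of the chain.

B: C7 lies between C8 and C1, and C1 carries the methylthio group. Which atoms make up the ring at the saddle point?

A: Six of the seven labelled atoms form it, in a boat shape. C1 lies outside that ring, and one changing bond reaches out to it.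

B: How high is the saddle point, and what do we mean by that height?

A: A convention comes before any number: energies are given in electronic energy at ωB97M-V/def2-TZVP//B3LYP-D3(BJ)/def2-SVP in the gas phase, unless something else is named, and a barrier is counted from the reactant at its lowest located minimum.

B: Then the bare value.

A: The calculation finds a barrier in electronic energy above the reactant at its lowest located minimum at ωB97M-V/def2-TZVP//B3LYP-D3(BJ)/def2-SVP in the gas phase that comes to 42.9 kcal/mol.

B: Is there another place to count from?

A: Yes, the path itself ends in a minimum of its own, and from there we have a barrier in electronic energy above the minimum at the reactant end of the path at ωB97M-V/def2-TZVP//B3LYP-D3(BJ)/def2-SVP in the gas phase that comes to 42.3 kcal/mol.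

B: Back to the lowest minimum. What does the zero-point energy do?

A: Here going from electronic energy to electronic energy with zero-point energy at B3LYP-D3(BJ)/def2-SVP in the gas phase lowers the barrier, counted from the reactant at its lowest located minimum, by 1.7 kcal/mol.

B: And the thermal terms?

A: For the enthalpy, going from electronic energy to enthalpy at B3LYP-D3(BJ)/def2-SVP in the gas phase lowers the barrier, counted from the reactant at its lowest located minimum, by 1.9 kcal/mol.

B: Next the free energy, all vibrations harmonic.

A: That kind of energy comes out as a barrier in free energy (harmonic, 1 atm) above the reactant at its lowest located minimum at ωB97M-V/def2-TZVP//B3LYP-D3(BJ)/def2-SVP in the gas phase that comes to 42.1 kcal/mol.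

B: You also have the treatment of low modes after Grimme. What is it?

A: Each vibration's entropy is placed between that of a harmonic oscillator and that of a free rotor, closer to the rotor the softer the vibration, while zero-point energy and enthalpy stay harmonic.

B: What is its effect here?

A: In this molecule going from electronic energy to free energy (low modes after Grimme, 1 atm) at B3LYP-D3(BJ)/def2-SVP in the gas phase lowers the barrier, counted from the reactant at its lowest located minimum, by 1.2 kcal/mol.

B: What remains is the standard state. What is the value there?

A: With that setting the computed result is a barrier in free energy (low modes after Grimme, 1 M) above the reactant at its lowest located minimum at ωB97M-V/def2-TZVP//B3LYP-D3(BJ)/def2-SVP in the gas phase that comes to 41.7 kcal/mol.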